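I start with a benzene ring and a pyrazole ring, joined by a single bond from a ring nitrogen to a ring carbon, in `c1(NC(=O)c2[c:6]([CH3:3])[n:5](-[c:4]3[cH:7]ccc[c:8]3CC)[n:2]c2)ncc2ccccc2c1`, case A. That bond, N5-C4, is the one I watch. One ring spins about it while both rings stay whole. Far from it the pyrazole carries an amide, and the amide nitrogen leads on to an isoquinoline. A neural network potential named OrbMol v2 supplied geometries and energies. Around N5-C4 of case A, C6 bears a methyl group, N2 is bare, C8 bears a methylene carbon and C7 bears a hydrogen. I picture both rings brought into one plane. In the flat form of case A C6 lines up with C7, and N2 with C8.

Next I take a pyrazole ring and a benzene ring again, this time joined carbon to carbon, in `[n:14]1[c:12](-[c:10]2[cH:15]ccc[c:9]2[CH3:13])[c:11](cn1C(C)C)CNCCN1CCN(C)CC1`, case B. The bond I watch here is C10-C12. An isopropyl group sits on the far ring nitrogen, and a side chain runs through an amine to a methylpiperazine. I check the atoms flanking the bond first. Next to the axis of case B, C11 bears a methylene carbon, N14 is bare, C9 bears a methyl group and C15 bears a hydrogen. In the flat form of case B C9 lines up with N14, and C15 with C11.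

Then I meet two benzene rings joined by one bond, in `c1(-c2c[c:23]([c:21](-[c:16]3[c:18](ccc[cH:22]3)C)[cH:17]c2)[CH2:19]OC)onc(n1)-c1cc(OCC(O)=O)ccc1`, case C. My bond is C21-C16. One ring carries a methoxymethyl group and an oxadiazole ring, and the oxadiazole leads on to a phenoxyacetic acid. The other ring carries nothing beyond its methyl group. I check the flanking atoms again. Around C21-C16 of case C, C17 bears a hydrogen, C23 bears a methylene carbon, C22 bears a hydrogen and C18 bears a methyl group. In the flat form of case C C23 lines up with C22, and C17 with C18.

Each shows a biaryl-type turn through the plane. How do the barriers rank? The molecules differ in more than the groups next to the axis. I follow the ring planes first. At the start the angle between the two ring planes of case A is about 65°, at the saddle point 3°, at the end about 80°. On the edge where C6 of case A faces C7, the closest contact at the saddle point is H3···H7 at 1.96 Å. The angle between the two ring planes of case B reads 1° at the transition state, against about 55° at the start and about 40° at the end. On the edge where C9 of case B faces N14, the closest contact at the transition state is H13···N14 at 2.52 Å. The twist of one ring against the other of case C goes from about 85° at the start to 2° at the saddle and to about 75° at the end. On the edge where C23 of case C faces C22, the closest contact at the transition state is H19···H22 at 1.88 Å. The potential was trained to match ωB97M-V in def2-TZVPD. Now I turn to the energies. Values are gas-phase electronic energy, counted from the starting form. I read a saddle point 11.9 kcal/mol above the start for case A. Each barrier comes from one starting conformer only. The end minus the start of case A comes to 0.4 kcal/mol, and the two count as level. My next number is a barrier of 3.9 kcal/mol for case B. The step of case B ends 1.2 kcal/mol above its start. The last number I take is a barrier of 18.1 kcal/mol for case C. End minus start of case C comes to 0.5 kcal/mol, and the two count as level. One saddle point was computed per molecule, and more may exist. I put the three numbers in a line. From the lowest barrier to the highest the order is case B, case A, case C.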